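Student: How high is the barrier of this rearrangement, and does its value depend on how I quote it?

Tutor: Start with what the drawing shows. In `CC(C)O[C@H:8]([C:4]#[CH:6])[O:9][CH:1]=[CH2:2]` the carbon C8 carries two oxygen substituents, the isopropoxy group and O9, and it also carries the alkyne carbon C4, whose partner C6 is the terminal end of the triple bond. O9 in turn bears the vinyl group made of C1 and C2. To reach `CC(C)O[CH:8]=[C:4]=[CH:6][CH2:2][CH:1]=[O:9]`, C2-C6 forms and O9-C8 breaks. The reacting atoms make a ring of six atoms at the transition state. On the product side C8, C4 and C6 are drawn as an allene that keeps the isopropoxy group, and C1 with O9 is drawn as an aldehyde.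

What would one expect from the structures alone? The forecaster reasoned that C8 would turn partly positive as its bond to O9 stretched, and that a lone pair of the isopropoxy oxygen would stabilise it. That help was expected to bring the barrier under that of the unsubstituted parent shift. The forecaster thought the alkyne would give some of this back, since the allene being made was thought to be a costly unit. For the reaction energy, the forecaster argued that turning an enol ether into a carbonyl group should release much energy, and that the alkoxy group on the allene should help. It reasoned that the change from alkyne to allene would take a little away.

Now a convention is needed: energies are given in electronic energy at ωB97M-V/def2-TZVP//B3LYP-D3(BJ)/def2-SVP in the gas phase, unless something else is named, and a barrier is counted from the reactant at its lowest located minimum. For the height of the saddle point, the blind forecast of 26.0 kcal/mol for the barrier in electronic energy above the reactant at its lowest located minimum at ωB97M-V/def2-TZVP//B3LYP-D3(BJ)/def2-SVP in the gas phase lies 3.5 kcal/mol under the calculated value. Concerning the balance between the two sides, the blind forecast of -17.0 kcal/mol for the reaction energy in electronic energy between the separate, relaxed molecules of the two sides at ωB97M-V/def2-TZVP//B3LYP-D3(BJ)/def2-SVP in the gas phase lies 3.9 kcal/mol over the calculated value.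

The same saddle point yields several values once the level is varied: keeping the structures of the saddle point and of the minima on both sides as B3LYP-D3(BJ)/def2-SVP gave them, the barrier in electronic energy above the reactant at its lowest located minimum in the gas phase is 23.1 kcal/mol at B3LYP-D3(BJ)/def2-SVP, 21.8 kcal/mol at B3LYP-D3(BJ)/6-31G(d), 30.3 kcal/mol at M06-2X/6-31G(d), 30.6 kcal/mol at M06-2X/def2-TZVP and 29.5 kcal/mol at ωB97M-V/def2-TZVP. Against the geometry's own level, in electronic energy in the gas phase, the change from B3LYP-D3(BJ)/def2-SVP to B3LYP-D3(BJ)/6-31G(d)//B3LYP-D3(BJ)/def2-SVP lowers the barrier, counted from the reactant at its lowest located minimum, by 1.2 kcal/mol. With the other functional and the same basis set, in electronic energy in the gas phase, the change from B3LYP-D3(BJ)/def2-SVP to M06-2X/6-31G(d)//B3LYP-D3(BJ)/def2-SVP raises the barrier, counted from the reactant at its lowest located minimum, by 7.3 kcal/mol. Finally, in electronic energy in the gas phase, the change from B3LYP-D3(BJ)/def2-SVP to M06-2X/def2-TZVP//B3LYP-D3(BJ)/def2-SVP raises the barrier, counted from the reactant at its lowest located minimum, by 7.6 kcal/mol.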